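At the reactant end of the path two separate molecules lie side by side in a complex: `[CH2:4]=[N+:9]=[N-:8]`, a chain of three heavy atoms with a methylene end C4, a central nitrogen N9 that carries the formal positive charge and a terminal nitrogen N8 that carries the negative one, and `C[C:5](C)=[CH:2]C=O`, in which C5 bears two methyl groups and C2 bears the aldehyde group. The product is `C[C:5]1(C)[CH2:4][N:9]=[N:8][C@@H:2]1C=O`, a ring of five atoms as drawn. Comparing the structures shows what has to happen. C4-C5 forms and N8-C2 forms. C4-N9 drops to a single bond, and C5-C2 drops to a single bond. The nitrogen-nitrogen link is drawn double on both sides of the arrow and needs no comment from the drawings. At the saddle point the reacting atoms form a ring of five atoms, and the aldehyde carbonyl group is s-cis to the reacting C5-C2 double bond.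

The drawings leave several matters open. How high is the barrier? Where in the course of the bond changes does the transition state lie? Do the two new bonds close together, or one after the other? These questions are taken up in turn by following the path toward the product.

Two conventions come before any number. On energies, what follows is electronic energy at B3LYP-D3(BJ)/def2-SVP in the gas phase wherever nothing else is named, with each barrier counted from the complex of the two partners. On bonding, bond orders are Wiberg bond orders in the IAO basis.

The top of the path comes out as a 16.8 kcal/mol barrier in electronic energy above the complex of the two partners at B3LYP-D3(BJ)/def2-SVP in the gas phase. A single-point evaluation on the same geometry yields an 18.0 kcal/mol barrier in electronic energy above the complex of the two partners at ωB97M-V/def2-TZVP//B3LYP-D3(BJ)/def2-SVP in the gas phase. As to its position, the transition state lies at 35% of the stretch of the path in which the bonds change.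

Beyond the saddle point, the things to look at are the two contacts that close the ring, one between two carbon atoms and one between nitrogen and carbon. In the calculation, at 52% of the stretch of the path in which the bonds change the electronic energy at B3LYP-D3(BJ)/def2-SVP in the gas phase is 11.5 kcal/mol above the complex of the two partners, with C4-C5 at 1.84 Å (bond order 0.72), N8-C2 at 2.36 Å (0.38).

The question of sequence can now be put directly to the path as a whole. The analysis of the bond orders finds that along the path C4-C5 changes before N8-C2.

What remains to inspect is the product end of the stretch, where the ring of the pyrazoline is all but in place and the quantities of interest are again the energy relative to the complex and the state of each of the two ring-closing contacts. Here at 96% of the stretch of the path in which the bonds change the electronic energy at B3LYP-D3(BJ)/def2-SVP in the gas phase is 11.1 kcal/mol below the complex of the two partners, with C4-C5 at 1.56 Å (bond order 0.95), N8-C2 at 1.71 Å (0.82).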